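`C[C:9]1=[C:6](F)[CH2:3][N:1]=[N:2][CH2:5]1>>C[C:9]([C:6](F)=[CH2:3])=[CH2:5].[N:1]#[N:2]`

`C[C:9]1=[C:6](c2ccc(Br)cc2)[CH2:3][N:1]=[N:2][CH2:5]1>>C[C:9]([C:6](c1ccc(Br)cc1)=[CH2:3])=[CH2:5].[N:1]#[N:2]`

One class holds both reactions shown: taken from left to right as drawn, either one is a retro-Diels-Alder loss of dinitrogen from a 3,6-dihydropyridazine to a diene.

Same in both: the ring skeleton and every bond that changes. Left-hand side, each member: a six-membered ring with two adjacent nitrogens. Going round it: C3, N1, N2, C5, C9, C6, back to C3, with N2-N1 and C6-C9 drawn double and a methyl group on C9. Right-hand side, each member: two molecules, dinitrogen from N1 and N2, and an open-chain diene with the carbon sequence C3, C6, C9, C5, the methyl group still on C9.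

Gone on the right: C3-N1 and C5-N2, which both break, and the ring is lost with them. New on the right: C3-C6 rises to a double bond, C9-C5 rises to a double bond, N2-N1 rises to a triple bond, and C6-C9 drops to a single bond.

The changed group is the one on C6. The fluoro member has a fluorine atom there; the 4-bromophenyl member has a 4-bromophenyl group, joined through one ring carbon, with the bromine opposite that carbon. C6 is itself an atom whose bonds change. On the left it stands next to C3, one bond from C3-N1; on the right it is an inner diene carbon, next to the chain end C3.

Both reaction energies are defined alike: the difference between the separate, relaxed molecules of the two sides, with the left-hand side subtracted; neither the kind of energy nor the level changes: each number is an electronic reaction energy at B3LYP-D3(BJ)/def2-SVP; reaction energies are ranked with their signs, the more negative being the lower, and not ranked at 1.0 kcal/mol or less apart; in the solvent model no structure is relaxed again: reactants and products stand as optimised in the gas phase.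

The fluoro member has a reaction energy of -33.4 kcal/mol in the gas phase, the 4-bromophenyl member one of -29.0 kcal/mol: the fluoro member is lower in reaction energy by 4.4 kcal/mol.

In a conductor-like polarizable continuum model of acetonitrile the reaction energy of the fluoro member is -30.0 kcal/mol and that of the 4-bromophenyl member -25.0 kcal/mol; the fluoro member's reaction energy is the lower of the two, by 5.0 kcal/mol.

The difference, the 4-bromophenyl member's reaction energy less the fluoro member's, is what a formal exchange would cost or give: the 4-bromophenyl member's reaction forwards together with the fluoro member's backwards.

Putting the conductor-like model of acetonitrile in place of the gas phase shifts the fluoro member's reaction energy by +3.4 kcal/mol and the 4-bromophenyl member's by +4.0 kcal/mol; the difference reads +4.4 kcal/mol in the gas phase and +5.0 kcal/mol in the conductor-like model of acetonitrile and so changes by 0.6 kcal/mol.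

For this class the count runs over 315 pairs, which draw on 253 reactions: one reaction energy shifts by 3.2 kcal/mol and a pair's difference by 0.4 kcal/mol (median sizes); in eight pairs out of ten the difference changes by 0.8 kcal/mol at most; ranking is possible in the gas phase for 240 pairs: in the conductor-like model of acetonitrile the ranking comes out the same in 221, opposite in 1, too close to call in 18; this pair was itself counted.

For a pair of the class that was not counted, estimate the difference in the conductor-like model of acetonitrile by the one in the gas phase; eight times out of ten the two lie within 0.8 kcal/mol; in 221 of the 240 ranked pairs the lower member stays the same; the 0.4 kcal/mol of a difference compares with 3.2 kcal/mol for a reaction energy on its own: at least double; what is measured is the change of medium, not the error of the continuum model.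

This pair: a change of 0.6 kcal/mol in the difference, within the 0.8 kcal/mol that covers eight pairs in ten; the ranking is the same both times: the fluoro member lies lower in the gas phase and in the conductor-like model of acetonitrile.

How often such an estimate holds was counted on some computed cases of the class; for further cases it may hold less often.

The gas-phase reaction energies are better taken from ωB97M-V/def2-TZVP, which on the same geometries gives -38.9 kcal/mol for the fluoro member and -34.8 kcal/mol for the 4-bromophenyl member.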